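Start with the drawing, and ask what sits on or next to the reacting atoms in `[CH2:5]=[N+:9]=[N-:8].CN(C)[C:4]#[N:2]>>CN(C)[C:4]1=[N:2][N:8]=[N:9][CH2:5]1`. As drawn, from left to right, this step is a 1,3-dipolar cycloaddition of a diazo compound to a nitrile. Take the molecule on the left, `[CH2:5]=[N+:9]=[N-:8]`. What does C5 carry? Two hydrogens, and beyond them only its double bond to N9, so this carbon is a plain methylene end. N9 is the middle atom of a chain of three and bears a formal plus charge. N8 is the end atom of that chain, with a formal minus charge and no substituent. You find no other group on this molecule.

Now the molecule on the right, `CN(C)[C:4]#[N:2]`. What sits on C4? A dimethylamino group, attached through its nitrogen, and on the other side a triple bond to N2. N2 is the end of the cyano group and carries nothing further. The two methyl groups stand on the amino nitrogen, and neither is attached to a reacting atom.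

Which atoms bond to which? Read the labels across the arrow. C5-C4 forms, joining carbon to carbon. N8-N2 forms, joining nitrogen to nitrogen. That makes two new bonds, and the drawing marks none as broken. What else changes in the drawing? C5-N9 drops to a single bond. C4-N2 drops from a triple to a double bond. N9-N8 is drawn double on both sides of the arrow. Does any hydrogen change its atom? None does, and the dimethylamino group is drawn the same on both sides.

What is new in `CN(C)[C:4]1=[N:2][N:8]=[N:9][CH2:5]1`? A five-membered ring of two carbons and three nitrogens, with no formal charge on any atom as drawn. Its ring carbon C4 bears the dimethylamino group, and C5 bears two hydrogens.

Both barriers count from the separated molecules, at B3LYP-D3(BJ)/def2-SVP, with geometries and harmonic frequencies of that level, as ideal gases at 298.15 K and 1 atm each; in this class two molecules meet at the saddle point. From electronic to Gibbs free energy a barrier adds three changes: zero-point energy, thermal enthalpy, and entropy times minus the temperature. In electronic energy 18.4 kcal/mol, in free energy 31.7 kcal/mol: this reaction's correction comes to +13.3 kcal/mol. The entropy term alone comes to +12.4 kcal/mol: at the saddle point two molecules move as one unit, and free motion has turned into vibration. Over 47 counted reactions of the class: a median of +13.9 kcal/mol, +12.7 kcal/mol to +14.6 kcal/mol for four in five; here it lies inside that range. What to try on a further reaction of the class: add 13.9 kcal/mol, allow a margin of 1.2 kcal/mol; at least four cases in five stayed inside that. For this reaction the sum is 32.3 kcal/mol, the computed barrier 31.7 kcal/mol: a gap of 0.6 kcal/mol, inside the margin.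

How often such an estimate holds was counted on some computed cases of the class; for further cases it may hold less often.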